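In `N#C[C-:6]([N+:8](C1CC1)=[CH2:2])[C:4](C#N)=[O:7]>>N#C[C:6]1=[C:4](C#N)[O:7][CH2:2][N:8]1C1CC1`, how far apart are C2 and O7 at the top of the climb? Read the left side of the drawing slowly with me. C2 is a methylene end, doubly bonded to N8, and N8 carries the positive charge and a cyclopropyl group. N8 is also bonded to C6, which carries the negative charge and a cyano group. Next to C6 sits C4, with a second cyano group and a double bond to O7. Now the right side. The product holds a five-membered ring. C2-O7 is the new bond that closes it, and nothing is broken outright. N8-C2 drops to a single bond, C4-O7 drops to a single bond, and C6-C4 rises to a double bond.

The step drawn here, read from left to right, is a ring closure of an acyl azomethine ylide to a 4-oxazoline.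

So what do you need to ask? How far has C2-O7 come at the saddle point? Do N8-C2, C4-O7 and C6-C4 move in step with it? How high is the barrier, and where does the step end?

Start with the distance. The optimised structure has a C2-O7 distance of 2.00 Å at the transition state, against a C2-O7 distance of 1.43 Å at the product end of the path. And the bonding? The charges are IAO charges and the bond orders are of Wiberg's kind, in the IAO basis, at B3LYP-D3(BJ)/def2-SVP. The new bond shows a C2-O7 bond order of 0.40 at the transition state, and C2-O7 stands at 34% of its change in bond order. Beside it, the ring carries an N8-C2 bond order of 1.43, a C4-O7 bond order of 1.39 and a C6-C4 bond order of 1.37.

What happens to the charges on the two atoms that are joining? You start from C2 with a charge of -0.16 e at the reactant end of the path and O7 with a charge of -0.44 e. You arrive at C2 with a charge of 0.00 e at the transition state and O7 with a charge of -0.42 e.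

Where on the path does that place the saddle point? This is an early transition state.

Now you can ask for the height. Unless something else is named, an energy here is an electronic energy at ωB97M-V/def2-TZVP on geometries from B3LYP-D3(BJ)/def2-SVP in the gas phase and a barrier is counted from the minimum at the reactant end of the path. The calculation gives a barrier of 9.4 kcal/mol at ωB97M-V/def2-TZVP//B3LYP-D3(BJ)/def2-SVP in the gas phase, in electronic energy, above the minimum at the reactant end of the path. What does a continuum of acetonitrile do to the climb? Going from the gas phase to the SMD (solvation model based on density) continuum model of acetonitrile at B3LYP-D3(BJ)/def2-SVP, in electronic energy, raises the barrier, counted from the reactant at its lowest located minimum, by 1.7 kcal/mol.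

And where does the step end? Back in the home setting, it closes with a reaction energy of -8.9 kcal/mol at ωB97M-V/def2-TZVP//B3LYP-D3(BJ)/def2-SVP in the gas phase, in electronic energy, between the minima at the two ends of the path.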